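`C[C:9](C)=[C:1]=O.c1coc([C:6]#[CH:3])c1`

Two methyl groups sit on C9, a doubly bonded oxygen on C1, a furan ring on C6 and one hydrogen on C3, in the reaction as drawn: `C[C:9](C)=[C:1]=O.c1coc([C:6]#[CH:3])c1>>C[C:9]1(C)[C:1](=O)[C:6](c2ccco2)=[CH:3]1`. As drawn, from left to right, this step is a [2+2] cycloaddition of a ketene with an alkyne to a cyclobutenone.

The ketene, `C[C:9](C)=[C:1]=O`, has a chain of three heavy atoms at its reacting end: C9 is joined to C1 by a double bond, and C1 carries a further double bond to oxygen. C1 bears no hydrogen and has these two neighbours alone. C9 also bears no hydrogen, and its two methyl groups complete its bonds. The alkyne, `[CH:3]#[C:6]c1ccco1`, has a triple bond between C6 and C3. C3 is the terminal carbon and bears the one hydrogen. C6 is attached to the furan at the ring carbon next to the ring oxygen. The furan ring has five members, four carbons and one oxygen, and none of its bonds stands among those that change.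

Two bonds form, both between the two molecules. C9-C3 joins the carbon with the two methyl groups to the carbon with the hydrogen. C1-C6 joins the carbon with the oxygen to the carbon with the furan ring. Within the ketene, C9-C1 drops to a single bond. Within the alkyne, the triple bond C6-C3 becomes a double bond.

New in the product, `C[C:9]1(C)[CH:3]=[C:6](c2ccco2)[C:1]1=O`, is a ring of four carbons. In it C9 bears the two methyl groups, C1 is a ketone carbon, C6 bears the furan ring and C3 bears the hydrogen, with the ring double bond between C6 and C3.

In this class two molecules meet at the saddle point; level, geometries and harmonic frequencies: B3LYP-D3(BJ)/def2-SVP; ideal gases, 298.15 K, 1 atm each; barriers count from the separated molecules. Added here are the changes in zero-point energy and thermal enthalpy and the entropy term, which is minus the temperature times the change in entropy. 23.0 kcal/mol in electronic energy, 34.7 kcal/mol in free energy: a correction of +11.7 kcal/mol. The entropy term alone comes to +12.1 kcal/mol: at the saddle point two molecules move as one unit, and free motion has turned into vibration. Four in five of 70 counted reactions of the class show a correction from +10.2 kcal/mol to +13.6 kcal/mol, median +11.9 kcal/mol; here it lies inside that range. Among these reactions a correction of +11.9 kcal/mol brought the electronic barrier to the one in free energy, within a margin of 1.7 kcal/mol, in at least four cases in five. 23.0 kcal/mol plus 11.9 kcal/mol makes 34.9 kcal/mol; computed: 34.7 kcal/mol; the gap, 0.2 kcal/mol, lies inside the margin.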